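`COC(OC)[C@:3]1(C(F)(F)F)[CH2:8][C:6](=O)[O:4]1>>COC(OC)[C:3](C(F)(F)F)=[O:4].O=[C:6]=[CH2:8]`

`CC(=O)OC[C@:3]1(C(F)(F)F)[CH2:8][C:6](=O)[O:4]1>>CC(=O)OC[C:3](C(F)(F)F)=[O:4].O=[C:6]=[CH2:8]`

The two reactions shown share their class: either one, taken from left to right as drawn, is a [2+2] cycloreversion of a beta-lactone to a ketene and a carbonyl compound.

The single change between the two structures is one group on C3: a dimethoxymethyl group in the dimethoxymethyl member, an acetoxymethyl group in the acetoxymethyl member. The left-hand side of each reaction holds one molecule, with a four-membered ring of C3, O4, C6 and C8; C6 carries a carbonyl oxygen outside the ring, and C3 carries a trifluoromethyl group beside the changed group. The right-hand side holds two molecules: ketene, which contains C6 and C8, and a ketone, which contains C3 and O4. In both reactions C8-C3 and O4-C6 break, so the ring is gone. C8-C6 rises to a double bond, and C3-O4 rises to a double bond. The changed group is bonded directly to C3, an atom whose bonds change: on the left-hand side C3 is a ring carbon, on the right-hand side the carbonyl carbon of the ketone. The carbon through which the group is attached bears two methoxy groups in the dimethoxymethyl member and one acetoxy group in the acetoxymethyl member.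

Reactants and products keep the structures optimised at B3LYP-D3(BJ)/def2-SVP, where their harmonic frequencies are computed as well; lower means further towards the negative; at 1.0 kcal/mol or less apart, two reaction energies are too close to call; what is compared throughout is the reaction energy at B3LYP-D3(BJ)/def2-SVP in the gas phase; for both members the reaction energy is taken between the separate, relaxed molecules of the two sides, right-hand side less left-hand side; each free energy is that of ideal gases at 1 atm and 298.15 K; one molecule ends as two in both reactions: translation and rotation are gained at the cost of vibration, a gain of entropy that the free energy counts and the electronic energy does not.

The reaction energies in electronic energy are 40.0 kcal/mol (the dimethoxymethyl member) and 36.4 kcal/mol (the acetoxymethyl member): a difference of 3.6 kcal/mol, and the acetoxymethyl member lies lower.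

In free energy, 22.2 kcal/mol is computed as the reaction energy of the dimethoxymethyl member, 18.5 kcal/mol as that of the acetoxymethyl member: the acetoxymethyl member is lower in reaction energy by 3.7 kcal/mol.

Subtracting the dimethoxymethyl member's reaction energy from the acetoxymethyl member's gives the energy of a formal exchange: the acetoxymethyl member's reaction forwards, the dimethoxymethyl member's backwards.

On going from electronic energy to free energy the reaction energy of the dimethoxymethyl member shifts by -17.8 kcal/mol, the one of the acetoxymethyl member by -17.9 kcal/mol; with its sign, the difference is -3.6 kcal/mol before and -3.7 kcal/mol after the change, 0.1 kcal/mol apart.

In this class, where 170 pairs of 138 reactions are counted, the median sizes are 17.6 kcal/mol for the shift of a reaction energy and 0.6 kcal/mol for the change of a difference; in eight pairs out of ten the change stays at 1.1 kcal/mol or less; a lower member can be named in electronic energy in 136 pairs: in free energy the same member is lower in 124, the other in none, and the call is too close in 12; this pair is one of the pairs counted for the class.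

If a further pair from the class is to be judged, the difference in electronic energy is kept as the estimate in free energy, with 1.1 kcal/mol either way covering eight cases out of ten; the lower member stays the lower in 124 of 136 pairs that can be ranked; single reaction energies are shifted at least twice as much, 17.6 kcal/mol against 0.6 kcal/mol in the median; what is measured is the change of the kind of energy, not the error of the harmonic treatment.

This pair: a change of 0.1 kcal/mol in the difference, within the 1.1 kcal/mol that covers eight pairs in ten; the ranking is the same both times: the acetoxymethyl member lies lower in electronic energy and in free energy.

How often such an estimate holds was counted on some computed cases of the class; for further cases it may hold less often.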